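What changes in `C[c:1]1[n:2][n:9][n:7](C2CC2)[n:4]1>>C[C:1]#[N+:4][N-:7]C1CC1.[N:2]#[N:9]`, bond by bond, and what margin do I keep on a further step like it?

The step drawn here, read from left to right, is a loss of dinitrogen from a 2-substituted tetrazole to a nitrile imine. Two bonds have to break, C1-N2 and N7-N9, and the product side has no bond between atoms that were apart in the reactant. Now take each side in turn. The reactant is a five-membered ring of one carbon, C1, and four nitrogens, N2, N9, N7 and N4, with a methyl group on C1 and a cyclopropyl group on N7. The product side has two separate molecules. One is dinitrogen, N2 and N9 joined by a triple bond as drawn. The other is the open chain of C1, N4 and N7, in which C1-N4 is drawn as a triple bond. N4 carries a formal positive charge there and N7 a formal negative charge.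

Both levels are run on one set of geometries, from B3LYP-D3(BJ)/def2-SVP; each reaction energy is taken between the separate, relaxed molecules of the two sides; the energies are electronic, in the gas phase. For this step the calculation gives a reaction energy of 24.5 kcal/mol at M06-2X/def2-TZVP and of 27.8 kcal/mol at ωB97M-V/def2-TZVP: a shift of +3.3 kcal/mol. Among the 274 steps counted for this class, the shift has a median of +3.6 kcal/mol, eight of ten from +3.0 kcal/mol to +5.4 kcal/mol; this step is among those counted and lies inside that span. Given a further step of the class, the estimate of the reaction energy at ωB97M-V/def2-TZVP is the value at M06-2X/def2-TZVP plus 3.6 kcal/mol, allowing 1.8 kcal/mol (how far that span reaches from its median); the margin tells how well the one level can stand in for the other in this class, not how accurate either is. For this step the rule yields 24.5 kcal/mol plus 3.6 kcal/mol, that is 28.1 kcal/mol; the value computed at ωB97M-V/def2-TZVP is 27.8 kcal/mol, 0.3 kcal/mol away, inside the margin.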